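Let us read the two ends of the chain in `F[CH2:5]/[CH:4]=[CH:7]\[CH:3]=[CH:9]\c1ccccc1>>F/[CH:5]=[CH:4]/[CH:7]=[CH:3]\[CH2:9]c1ccccc1`. On the left, C5 carries the fluorine and H5, and C9 carries the phenyl group; C4, C7 and C3 stand between them. On the right, C5 still carries the fluorine, and the former H5 stands on C9 beside the phenyl group. H5-C9 forms and H5-C5 breaks. C5-C4 rises to a double bond and C7-C3 rises to a double bond, while C4-C7 drops to a single bond and C3-C9 drops to a single bond.

The step drawn here, read from left to right, is a [1,5]-sigmatropic hydrogen shift.

Our structures come from one optimisation: the saddle point and the minima on both sides were optimised at B3LYP-D3(BJ)/def2-SVP, and each other level we write up today is a single point on those geometries. How high is the barrier for this hydrogen's passage from C5 to C9? What is the energy gap between the two ends? And how far do those numbers differ from level to level?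

Energies are given in electronic energy at B3LYP-D3(BJ)/def2-SVP in the gas phase and a barrier is counted from the reactant at its lowest located minimum, unless something else is named. For the passage from C5 to C9, the calculation finds a 34.7 kcal/mol barrier above the reactant at its lowest located minimum, in electronic energy at B3LYP-D3(BJ)/def2-SVP in the gas phase. The step as a whole comes with a reaction energy of 3.3 kcal/mol between the reactant and the product, each at its lowest located minimum, in electronic energy at B3LYP-D3(BJ)/def2-SVP in the gas phase.

Now we strike the dispersion term from the energy and keep the basis set. That leaves a 36.4 kcal/mol barrier above the reactant at its lowest located minimum, in electronic energy at B3LYP/def2-SVP//B3LYP-D3(BJ)/def2-SVP in the gas phase. Both ends of the step stand at a reaction energy of 4.1 kcal/mol between the reactant and the product, each at its lowest located minimum, in electronic energy at B3LYP/def2-SVP//B3LYP-D3(BJ)/def2-SVP in the gas phase. At B3LYP-D3(BJ)/def2-SVP, in electronic energy, the D3(BJ) dispersion term lowers the barrier, counted from the reactant at its lowest located minimum, by 1.7 kcal/mol.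

Next we put the dispersion term back and write up single points at B3LYP-D3(BJ)/def2-TZVP. Here the same structures carry a 35.0 kcal/mol barrier above the reactant at its lowest located minimum, in electronic energy at B3LYP-D3(BJ)/def2-TZVP//B3LYP-D3(BJ)/def2-SVP in the gas phase. The two ends show a reaction energy of 2.9 kcal/mol between the reactant and the product, each at its lowest located minimum, in electronic energy at B3LYP-D3(BJ)/def2-TZVP//B3LYP-D3(BJ)/def2-SVP in the gas phase. Set against B3LYP-D3(BJ)/def2-SVP, B3LYP-D3(BJ)/def2-TZVP//B3LYP-D3(BJ)/def2-SVP moves the barrier, counted from the reactant at its lowest located minimum, by 0.3 kcal/mol: the two values count as about the same; both barriers are in electronic energy in the gas phase.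

Now we turn to M06-2X/6-311+G(d,p), where functional and basis set both differ from those of the optimisation. What stands on the board for this saddle point? On those geometries the calculation gives a 36.4 kcal/mol barrier above the reactant at its lowest located minimum, in electronic energy at M06-2X/6-311+G(d,p)//B3LYP-D3(BJ)/def2-SVP in the gas phase. Between the two ends lies a reaction energy of 1.7 kcal/mol between the reactant and the product, each at its lowest located minimum, in electronic energy at M06-2X/6-311+G(d,p)//B3LYP-D3(BJ)/def2-SVP in the gas phase. Set against B3LYP-D3(BJ)/def2-SVP, M06-2X/6-311+G(d,p)//B3LYP-D3(BJ)/def2-SVP raises the barrier, counted from the reactant at its lowest located minimum, by 1.7 kcal/mol; both barriers are in electronic energy in the gas phase.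

One level remains on our list, ωB97X-D/def2-TZVP. On the same geometries we arrive at a 35.5 kcal/mol barrier above the reactant at its lowest located minimum, in electronic energy at ωB97X-D/def2-TZVP//B3LYP-D3(BJ)/def2-SVP in the gas phase. For the ends of the step we write down a reaction energy of 0.6 kcal/mol between the reactant and the product, each at its lowest located minimum, in electronic energy at ωB97X-D/def2-TZVP//B3LYP-D3(BJ)/def2-SVP in the gas phase. Set against B3LYP-D3(BJ)/def2-SVP, ωB97X-D/def2-TZVP//B3LYP-D3(BJ)/def2-SVP moves the barrier, counted from the reactant at its lowest located minimum, by 0.8 kcal/mol: the two values count as about the same; both barriers are in electronic energy in the gas phase.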